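Study note, for later. The forecaster could see the structures, the bonds that change and what was asked; it could see no number from the calculation. The step as drawn: `c1(/[CH:4]=[NH+:9]/c2ccc(OC)cc2)c(OCc2nnn([C@@H](C)CC)c2)ccc(F)c1.c1[nH:8][c:2]([cH:6]c1)C.c1cccc(OP([O-])(Oc2ccccc2)=O)c1>>c1c(cc(c(c1)OCc1nnn(c1)[C@@H](C)CC)[C@H:4]([NH:9]c1ccc(cc1)OC)[C@H:6]1[C:2](=[NH+:8]C=C1)C)F.c1cccc(OP(=O)(Oc2ccccc2)[O-])c1`. In kind, the step is an addition of an indole or pyrrole to an iminium ion, with a phosphate beside both.

Reading the drawing first. The one bond that forms is C4-C6. It joins C4 of the substrate to C6 of the pyrrole, the ring carbon next to C2, and C2 bears the methyl group. In the substrate C4 is double-bonded to N9, which carries the positive charge. In the product C4-N9 turns into a single bond and N9 is a neutral amine nitrogen. The positive charge is drawn on N8 there, with a double bond to C2. The diphenyl phosphate appears unchanged on both sides.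

Now the forecaster's thinking. The forecaster reasoned that a tight ion pair with the phosphate would temper the electrophilic C4. It expected the methoxyphenyl group on N9 and the ortho alkoxy group to spread the positive charge and temper C4 further. The forecaster reasoned that attack at C6 would be less favourable than attack at the alpha position because the resulting cation would have less extended delocalisation. The methyl group on C2 and the lone pair on N8 should help with the developing charge. The forecaster argued that charge would only move from one cation to another, so that no charge separation would be needed. The forecaster judged the barrier from that balance of effects. It expected the pyrrole ring to lose its aromatic character with nothing in return, and it pictured a fairly late transition state. The forecaster judged the forming C4-C6 link to be a partial bond between two delocalised partners.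

Over to the calculation. The origin of coordinates and energies is a neural network potential, OrbMol v2. For everything below, barriers start from the reactant-side minimum, in gas-phase electronic energy; at the reactant end the molecules form a single complex. The step has a barrier of 10.8 kcal/mol. The blind guess of 13.0 kcal/mol for the barrier was 2.2 kcal/mol too high. Beside that stands a 4.7 kcal/mol reaction energy, from one end of the path to the other, where the products stay together as an ion pair. Only one starting conformer and arrangement of the partners was followed.

Next, the bonds. GFN2-xTB yielded the bond orders, of Wiberg's kind. The saddle point carries a bond order of 0.48 for C4-C6 at the saddle, next to a bond order of 1.27 for C4-N9. In the pyrrole ring it shows a bond order of 1.19 for C6-C2 and a bond order of 1.44 for C2-N8.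

Then the distances, product side first: the new bond has C4-C6 at 1.63 Å in the path's last minimum. The saddle point has C4-C6 of length 1.93 Å in the transition structure. The forecast of 2.10 Å for C4-C6 turned out 0.17 Å too long. The potential imitates ωB97M-V with def2-TZVPD. The energy of the saddle point was raised by four tenths of a kcal/mol, to agree with DFT on steps of this kind. A hydrogen bond that is not drawn joins a hydrogen on nitrogen of the 2-methylpyrrole to a phosphoryl oxygen of the diphenyl phosphate at all three points. A hydrogen bond that is not drawn joins a hydrogen on nitrogen of the substrate to a phosphoryl oxygen of the diphenyl phosphate at all three points.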